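The groups at the reacting atoms can be read from the step as drawn, `C[C:6]1=[CH:2][CH:1]=[C:4](C)[CH2:9][S:10](=O)(=O)[CH2:5]1>>C[C:6](/[CH:2]=[CH:1]\[C:4](C)=[CH2:9])=[CH2:5].O=[S:10]=O`: S10 carries two doubly bonded oxygens, its two carbon neighbours C5 and C9 are methylene carbons with two hydrogens each, and next to these stand C6 and C4, each bearing a methyl group and each a member of a ring double bond, C2-C6 and C4-C1. The step drawn here, read from left to right, is a cheletropic loss of sulfur dioxide from a 2,7-dihydrothiepine 1,1-dioxide to a hexa-1,3,5-triene whose middle double bond is cis along the chain. The reactant is a neutral seven-membered ring of six carbons and one sulfur. On the product side stand two separate molecules. One is an open chain of six carbons with three double bonds alternating with two single bonds, and a methyl group on the second carbon from each end. The other is sulfur dioxide, in which S10 is bonded to its two oxygens and to no carbon. Two bonds break, C9-S10 and C5-S10, and C5 and C9 become the two ends of the chain. No new bond joins two atoms that stood unbonded in the reactant. C9-C4 rises to a double bond, C6-C5 rises to a double bond, and C1-C2 rises to a double bond. C4-C1 drops to a single bond and C2-C6 drops to a single bond. A reaction energy is the difference between the separate, relaxed molecules of the two sides; the energies are electronic, in the gas phase; both levels are run on one set of geometries, from B3LYP-D3(BJ)/def2-SVP. This step's reaction energy reads 21.7 kcal/mol at B3LYP-D3(BJ)/def2-SVP and 27.8 kcal/mol at ωB97M-V/def2-TZVP, a shift of +6.1 kcal/mol. In this class, with 137 steps counted, shifts run from +5.3 kcal/mol to +8.6 kcal/mol in eight cases of ten, with a median of +7.2 kcal/mol; this step, one of those counted, lies inside that span. As to a further step of the class, the reaction energy at ωB97M-V/def2-TZVP is estimated as the one at B3LYP-D3(BJ)/def2-SVP plus 7.2 kcal/mol, give or take 1.9 kcal/mol (how far the span above reaches from its median); the margin tells how well the one level can stand in for the other in this class, not how accurate either is. Applied to this step, the rule turns 21.7 kcal/mol into 28.9 kcal/mol (plus 7.2 kcal/mol); the value computed at ωB97M-V/def2-TZVP is 27.8 kcal/mol; 1.1 kcal/mol apart, inside the margin.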